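`C[C:8]1=[CH:5][C@@H:4]([Si:2](C)(C)C)[CH:7]=[CH:6]1`

Look at the drawing and start with the silicon. A trimethylsilyl group sits on C4 of a five-membered ring, and C4 also carries one hydrogen. The ring neighbours of C4 are C5 and C7, each a carbon with one hydrogen and a double bond to the next ring atom. The only other group on the ring is a methyl, which stands on C8, and C8 is bonded to C5 and C6.

Now compare the two ends of the step, `C[C:8]1=[CH:5][C@@H:4]([Si:2](C)(C)C)[CH:7]=[CH:6]1` and `C[C:8]1=[CH:6][C@H:7]([Si:2](C)(C)C)[CH:4]=[CH:5]1`. The silyl group leaves C4 and ends up on C7, the carbon next door. One bond forms and one breaks: Si2-C7 forms and Si2-C4 breaks. The double bonds in the ring shift as well. C4-C5 rises to a double bond, and so does C6-C8. C7-C6 drops to a single bond, and so does C8-C5. The methyl stays on C8 and the silicon keeps its three methyl groups.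

The saddle point and the minima on both sides were optimised at B3LYP-D3(BJ)/def2-SVP, and the other levels are single points on those geometries. For anyone working with this compound, two plain questions are open. How high is the barrier to this silyl move, and how much does that number differ from level to level?

Barriers are counted from the reactant at its lowest located minimum; unless something else is named they are given in electronic energy, in the gas phase, at B3LYP-D3(BJ)/def2-SVP. The move of the silyl group from C4 to C7 has a barrier of 15.7 kcal/mol in electronic energy above the reactant at its lowest located minimum at B3LYP-D3(BJ)/def2-SVP in the gas phase. A first set of single points gives the move a barrier of 13.8 kcal/mol in electronic energy above the reactant at its lowest located minimum at M06-2X/6-311+G(d,p)//B3LYP-D3(BJ)/def2-SVP in the gas phase. A second set gives it a barrier of 13.6 kcal/mol in electronic energy above the reactant at its lowest located minimum at PBE0-D3(BJ)/def2-SVP//B3LYP-D3(BJ)/def2-SVP in the gas phase.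

Now the two sides of the reaction. Read with care, the drawings show the same ring and the same groups, and the product is the mirror image of the reactant. The step has a reaction energy of 0.0 kcal/mol in electronic energy between the separate, relaxed molecules of the two sides at B3LYP-D3(BJ)/def2-SVP in the gas phase. The first set of single points has a reaction energy of 0.0 kcal/mol in electronic energy between the separate, relaxed molecules of the two sides at M06-2X/6-311+G(d,p)//B3LYP-D3(BJ)/def2-SVP in the gas phase. The second set has a reaction energy of 0.0 kcal/mol in electronic energy between the separate, relaxed molecules of the two sides at PBE0-D3(BJ)/def2-SVP//B3LYP-D3(BJ)/def2-SVP in the gas phase.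

How far does each single-point barrier stand from the number at the level of the geometry? For the first set, going from B3LYP-D3(BJ)/def2-SVP to M06-2X/6-311+G(d,p)//B3LYP-D3(BJ)/def2-SVP, in electronic energy in the gas phase, lowers the barrier, counted from the reactant at its lowest located minimum, by 1.9 kcal/mol. For the second set, going from B3LYP-D3(BJ)/def2-SVP to PBE0-D3(BJ)/def2-SVP//B3LYP-D3(BJ)/def2-SVP, in electronic energy in the gas phase, lowers the barrier, counted from the reactant at its lowest located minimum, by 2.1 kcal/mol.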